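The structures come first: `COC(=O)c1ccc([C:6](=[O:1])/[CH:8]=[C:7](/C)[O:4][CH:9]=O)cc1>>COC(=O)c1ccc(/[C:6]([O:1][CH:9]=O)=[CH:8]/[C:7](C)=[O:4])cc1`.

The forecaster reasoned that the formyl group on O4 would migrate to the carbonyl oxygen O1. It reasoned that O1 would attack C9 while the bond from C9 to O4 loosened.

The step drawn here, read from left to right, is a 1,5-shift of an acyl group between the two oxygens of an enol ester of a 1,3-dicarbonyl compound.

What does the drawing itself say? C9 is the formyl carbon, and O4 links it to C7, which also carries a methyl group. O1 is double-bonded to C6, and C6 stands on an aryl ring with a methyl ester group in the para position. C8 joins C6 to C7. Across the step O1-C9 forms and O4-C9 breaks. O1-C6 drops to a single bond, C6-C8 rises to a double bond, C8-C7 drops to a single bond, and C7-O4 gains double-bond character.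

Where should the transition state lie on the path? The forecaster reasoned that the aryl ring would stay in conjugation on both sides. It judged the two arrangements to be close in energy. That should place the transition state at the centre of the path.

How long should the two partial bonds be? The forecaster expected both bonds to C9 to be stretched. It reasoned that the electron-poor aryl ring should weaken O1 as a nucleophile. The forming bond should then be the longer of the two.

What should the barrier pay for? O1 would have to bend in toward C9 and give up part of the conjugation of the enone. C9 should move toward a tetrahedral geometry on the way. The forecaster counted these as the costs of the climb.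

Now the geometry. The breaking bond opens with O4-C9 at 1.37 Å at the reactant end of the path. Next comes O4-C9 at 1.68 Å at the transition state. The forecast of 1.85 Å for O4-C9 came out 0.17 Å too long. On the other side, the optimised structure has O1-C9 at 1.67 Å. The forecast of 1.95 Å for O1-C9 came out 0.28 Å too long. The forming bond ends with O1-C9 at 1.38 Å at the product end of the path. Side by side, O1-C9 at the transition state, 1.67 Å, and O4-C9, 1.68 Å, are about the same.

How far has each bond come? Here the charges are IAO charges and the bond orders are of Wiberg's kind, in the IAO basis, at B3LYP-D3(BJ)/def2-SVP. The transition state carries an O1-C9 bond order of 0.54 at the transition state and an O4-C9 bond order of 0.53. The carbon chain between the oxygens shows a C6-C8 bond order of 1.35 and a C8-C7 bond order of 1.36. Its bonds to oxygen show an O1-C6 bond order of 1.35 and a C7-O4 bond order of 1.38. O1-C9 stands at 53% of its change in bond order, and O4-C9 stands at 49% of its change in bond order. On average the two forming and breaking bonds stand at 51% of their change in bond order. O1-C9 and O4-C9 are about equally far along at the transition state, with a synchronicity of 0.96 at the transition state. The blind forecast that the transition state would be central holds: the transition state is central.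

What do the three atoms of the transfer carry? The calculation assigns -0.43 e on O1 at the reactant end of the path, -0.32 e on O4 and 0.42 e on C9. The saddle region of the path then shows -0.37 e on O1 at the transition state, -0.37 e on O4 and 0.42 e on C9.

How high is the climb? Barriers are counted from the reactant at its lowest located minimum; unless something else is named they are given in electronic energy, in the gas phase, at ωB97X-D/def2-TZVP//B3LYP-D3(BJ)/def2-SVP. The path has a single stage. For the step as a whole the calculation has a reaction energy of 0.3 kcal/mol in electronic energy between the separate, relaxed molecules of the two sides at ωB97X-D/def2-TZVP//B3LYP-D3(BJ)/def2-SVP in the gas phase. The climb comes out as a barrier of 12.0 kcal/mol in electronic energy above the reactant at its lowest located minimum at ωB97X-D/def2-TZVP//B3LYP-D3(BJ)/def2-SVP in the gas phase. The blind forecast of 26.0 kcal/mol for the barrier in electronic energy above the reactant at its lowest located minimum at ωB97X-D/def2-TZVP//B3LYP-D3(BJ)/def2-SVP in the gas phase came out 14.0 kcal/mol too high.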